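The ring of atoms in which the bonds change is to be read from the reaction `N#C[C:4]1=[CH:8][CH:1]=[CH:2]C1.COC[C:6](C)=[S:3]>>COC[C@@:6]1(C)[C@H:2]2C[C@:4](C#N)([CH:8]=[CH:1]2)[S:3]1`. As drawn, from left to right, this step is a hetero-Diels-Alder reaction of a diene with a thiocarbonyl compound. Four of the six atoms in that ring, C4, C8, C1 and C2, belong to the diene on the left, a ring of five carbons with double bonds at C8-C4 and C2-C1, joined through the single bond C1-C8. A methylene carbon links C2 and C4 in this ring. C4 carries the cyano group and C2 a hydrogen. The other two atoms, C6 and S3, make up the carbon-sulfur double bond of the thioketone, where C6 bears a methyl group and a methoxymethyl group and S3 has no further substituent. The product side holds one molecule, a bridged bicyclic sulfide with C2 and C4 as bridgeheads. Two bonds form: C2-C6, between carbon and carbon, and C4-S3, between carbon and sulfur. C6-S3 drops to a single bond, C2-C1 drops to a single bond, and C8-C4 drops to a single bond. C1-C8 rises to a double bond. No drawn bond breaks. C2, C4 and C6 are drawn in the product with defined configurations, and the transition state in the calculation is exo, with methoxymethyl as the reference group. Everything here is at B3LYP-D3(BJ)/def2-SVP in the gas phase, the geometries and harmonic frequencies too; the class is one in which two molecules become one; both reaction energies are taken between the separate, relaxed molecules of the two sides, the reactant side's energy being taken off the product side's; ideal gases, 1 atm for each species, 298.15 K: so the free energies are defined; the entropy term is the step's change of entropy times minus the temperature, and entropy that is lost gives that term a plus sign. A correction of +19.0 kcal/mol leads from this step's reaction energy of -21.7 kcal/mol in electronic energy to -2.7 kcal/mol in free energy. Two molecules end as one, so free motion has turned into vibration: the entropy term alone comes to +16.1 kcal/mol; what is left of the correction, +2.9 kcal/mol, is zero-point energy and thermal enthalpy. Over 30,148 computed steps of every class in which two molecules become one (up to 28 non-hydrogen atoms), the median of the corrections is +18.1 kcal/mol and four in five fall between +16.0 kcal/mol and +19.8 kcal/mol; for a similar step of a class not counted here the rule by the count of molecules says: add 18.1 kcal/mol to its electronic reaction energy; margin 2.1 kcal/mol. The margin is too narrow for some kinds of joining, though, whose correction is only about 15 kcal/mol. Taken by itself, this class has 160 counted steps with a median correction of +17.9 kcal/mol, and +16.9 kcal/mol to +18.9 kcal/mol holds four in five; this step lies over that range. The class's rule gives a further step's reaction energy in free energy as its electronic reaction energy plus 17.9 kcal/mol, and its margin is 1.0 kcal/mol, that range's farthest reach from its median, which covers at least four in five of the counted steps; such a margin covers the correction alone and says nothing of how accurate either reaction energy is. Here the rule by the count of molecules yields -3.6 kcal/mol and the calculation -2.7 kcal/mol: a gap of 0.9 kcal/mol, inside that rule's margin of 2.1 kcal/mol. With the class's median instead, -21.7 kcal/mol plus 17.9 kcal/mol makes -3.8 kcal/mol, 1.1 kcal/mol away from the computed -2.7 kcal/mol, outside the class's margin of 1.0 kcal/mol; here the rule by the count of molecules comes nearer.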